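How far does the barrier of this step move when I take the same structures to other levels of theory?

Let us start with the drawing, and with what sits on each reacting atom: `C[Si](C)(C)/[CH:9]=[CH:1]/[C:7](C)(C)[O:3][C:6]#[N:2]>>C[Si](C)(C)[C@@H:9]([CH:1]=[C:7](C)C)[N:2]=[C:6]=[O:3]`. On the left, C9 carries the trimethylsilyl group and a hydrogen, and it is double-bonded to C1. C7, the neighbour of C1, carries two methyl groups and O3. O3 carries C6, and C6 is triple-bonded to N2. Reading to the right, N2-C9 forms and O3-C7 breaks. C1-C9 drops to a single bond, C7-C1 rises to a double bond, and C6-O3 rises to a double bond. N2-C6 is drawn triple on the left and double on the right. The step drawn here, read from left to right, is a [3,3]-sigmatropic rearrangement of an allylic cyanate or thiocyanate to an isocyanate or isothiocyanate. At the saddle point, the reacting atoms form a ring of six atoms.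

The saddle point and the minima on both sides were optimised at B3LYP-D3(BJ)/def2-SVP, and every other level here is a single point on those structures. What does each of these levels do to the barrier, and how high is the barrier at each? And what does each give for the reaction energy? Here the level is B3LYP-D3(BJ)/def2-SVP in the gas phase, energies are told in electronic energy and a barrier is measured from the reactant at its lowest located minimum, save where something else is named.

Begin with the dispersion term, the one difference between the geometry's own level and B3LYP/def2-SVP: at B3LYP-D3(BJ)/def2-SVP, in electronic energy, the D3(BJ) dispersion term lowers the barrier, counted from the reactant at its lowest located minimum, by 2.8 kcal/mol. Next comes a second basis set with that term kept: going from B3LYP-D3(BJ)/def2-SVP to B3LYP-D3(BJ)/6-31G(d)//B3LYP-D3(BJ)/def2-SVP, in electronic energy in the gas phase, moves the barrier, counted from the reactant at its lowest located minimum, by 0.1 kcal/mol: the two values count as about the same. The same basis set at B3LYP/6-31G(d) is the next case: going from B3LYP-D3(BJ)/def2-SVP to B3LYP/6-31G(d)//B3LYP-D3(BJ)/def2-SVP, in electronic energy in the gas phase, raises the barrier, counted from the reactant at its lowest located minimum, by 2.9 kcal/mol. Now a new functional on the original basis set: going from B3LYP-D3(BJ)/def2-SVP to PBE0-D3(BJ)/def2-SVP//B3LYP-D3(BJ)/def2-SVP, in electronic energy in the gas phase, raises the barrier, counted from the reactant at its lowest located minimum, by 3.5 kcal/mol. Last, a new functional and a new basis set at once: going from B3LYP-D3(BJ)/def2-SVP to ωB97X-D/6-311+G(d,p)//B3LYP-D3(BJ)/def2-SVP, in electronic energy in the gas phase, raises the barrier, counted from the reactant at its lowest located minimum, by 5.4 kcal/mol.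

Now the barriers themselves, in the same order. The geometry's own level has a barrier of 7.9 kcal/mol above the reactant at its lowest located minimum, in electronic energy at B3LYP-D3(BJ)/def2-SVP in the gas phase. Beside it stands a barrier of 10.7 kcal/mol above the reactant at its lowest located minimum, in electronic energy at B3LYP/def2-SVP//B3LYP-D3(BJ)/def2-SVP in the gas phase. The next single point yields a barrier of 8.0 kcal/mol above the reactant at its lowest located minimum, in electronic energy at B3LYP-D3(BJ)/6-31G(d)//B3LYP-D3(BJ)/def2-SVP in the gas phase. After it comes a barrier of 10.8 kcal/mol above the reactant at its lowest located minimum, in electronic energy at B3LYP/6-31G(d)//B3LYP-D3(BJ)/def2-SVP in the gas phase. The calculation then arrives at a barrier of 11.4 kcal/mol above the reactant at its lowest located minimum, in electronic energy at PBE0-D3(BJ)/def2-SVP//B3LYP-D3(BJ)/def2-SVP in the gas phase. The final single point has a barrier of 13.3 kcal/mol above the reactant at its lowest located minimum, in electronic energy at ωB97X-D/6-311+G(d,p)//B3LYP-D3(BJ)/def2-SVP in the gas phase.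

What about the product, the isocyanate on the right of the drawing? The geometry's own level places the step at a reaction energy of -28.0 kcal/mol between the reactant and the product, each at its lowest located minimum, in electronic energy at B3LYP-D3(BJ)/def2-SVP in the gas phase. Next in the same order stand a reaction energy of -26.6 kcal/mol between the reactant and the product, each at its lowest located minimum, in electronic energy at B3LYP/def2-SVP//B3LYP-D3(BJ)/def2-SVP in the gas phase and a reaction energy of -24.5 kcal/mol between the reactant and the product, each at its lowest located minimum, in electronic energy at B3LYP-D3(BJ)/6-31G(d)//B3LYP-D3(BJ)/def2-SVP in the gas phase. Then come a reaction energy of -23.1 kcal/mol between the reactant and the product, each at its lowest located minimum, in electronic energy at B3LYP/6-31G(d)//B3LYP-D3(BJ)/def2-SVP in the gas phase and a reaction energy of -30.3 kcal/mol between the reactant and the product, each at its lowest located minimum, in electronic energy at PBE0-D3(BJ)/def2-SVP//B3LYP-D3(BJ)/def2-SVP in the gas phase. The series closes with a reaction energy of -25.7 kcal/mol between the reactant and the product, each at its lowest located minimum, in electronic energy at ωB97X-D/6-311+G(d,p)//B3LYP-D3(BJ)/def2-SVP in the gas phase.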